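The question is what the barrier of this step is, given that one saddle point can be quoted as several correct numbers. In the four-membered ring of `C[C@@H:5]1[C:6](=O)[CH:7]=[C:9]1c1ccoc1`, C5 carries a methyl group and a hydrogen and is a stereocentre as drawn; its ring neighbours are the carbonyl carbon C6 and C9. C9 carries a furan ring and is doubly bonded to C7, which carries one hydrogen and links back to C6. The two ring carbons with a substituent, C5 and C9, are bonded to each other.

Drawn in full, with labels on the reacting atoms, the reaction is `C[C@@H:5]1[C:6](=O)[CH:7]=[C:9]1c1ccoc1>>C/[CH:5]=[C:9](/c1ccoc1)[CH:7]=[C:6]=O`. As drawn, from left to right, this step is an electrocyclic ring opening of a cyclobutenone to a vinylketene. One bond breaks, C6-C5, and the ring is gone. C9-C5 rises to a double bond. C7-C9 drops to a single bond. C6-C7 rises to a double bond, which leaves C6 doubly bonded to both C7 and its oxygen. The methyl group stays on C5, the furan ring stays on C9, and the furan atoms carry no labels in either structure.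

Three questions stand open. How high does the saddle point lie above the reactant? Does that height stay the same when the same structures go to other levels? Where does the path end, measured from the reactant?

The terms come before any number: the level is ωB97M-V/def2-TZVP//B3LYP-D3(BJ)/def2-SVP in the gas phase and the energies are given in electronic energy, unless something else is named; a barrier is counted from the reactant at its lowest located minimum. On these terms the step has a 32.2 kcal/mol barrier above the reactant at its lowest located minimum, in electronic energy at ωB97M-V/def2-TZVP//B3LYP-D3(BJ)/def2-SVP in the gas phase.

Now the level changes while the structures stay. One set of structures, the saddle point and the minima on both sides as optimised at B3LYP-D3(BJ)/def2-SVP, gives a barrier in electronic energy above the reactant at its lowest located minimum in the gas phase of 29.3 kcal/mol at B3LYP-D3(BJ)/def2-SVP, 29.4 kcal/mol at B3LYP-D3(BJ)/6-31G(d), 32.2 kcal/mol at PBE0-D3(BJ)/def2-SVP, 34.4 kcal/mol at ωB97X-D/def2-SVP and 32.2 kcal/mol at ωB97M-V/def2-TZVP. Each other level can then be held against the level of the optimisation, one at a time. First, set against B3LYP-D3(BJ)/def2-SVP, B3LYP-D3(BJ)/6-31G(d)//B3LYP-D3(BJ)/def2-SVP moves the barrier, counted from the reactant at its lowest located minimum, by 0.1 kcal/mol, which counts as about the same, both in electronic energy in the gas phase. Next, set against B3LYP-D3(BJ)/def2-SVP, PBE0-D3(BJ)/def2-SVP//B3LYP-D3(BJ)/def2-SVP raises the barrier, counted from the reactant at its lowest located minimum, by 2.9 kcal/mol, both in electronic energy in the gas phase. Last, set against B3LYP-D3(BJ)/def2-SVP, ωB97X-D/def2-SVP//B3LYP-D3(BJ)/def2-SVP raises the barrier, counted from the reactant at its lowest located minimum, by 5.1 kcal/mol, both in electronic energy in the gas phase.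

The final question concerns the open-chain end of the path. The step has a reaction energy of 0.3 kcal/mol between the minima at the two ends of the path, in electronic energy at B3LYP-D3(BJ)/def2-SVP in the gas phase. The path shows a reaction energy of 1.3 kcal/mol between the minima at the two ends of the path, in electronic energy at ωB97M-V/def2-TZVP//B3LYP-D3(BJ)/def2-SVP in the gas phase.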